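How high is the barrier on each of the four ways this fluorinated diene can add across the carbonyl group of this aldehyde, and what sets the four transition states apart?

Let us begin with the drawings. The diene `F/[CH:9]=[CH:7]/[CH:2]=[CH2:6]` carries a fluorine on its end carbon C9, while its other end carbon, C6, carries two hydrogens. The aldehyde `Fc1c(F)c(F)c(C[CH:4]=[O:8])c(F)c1F` has its reacting atoms in the carbonyl group, C4 and O8. C4 bears a hydrogen and a methylene group, and that methylene group links it to a pentafluorophenyl ring.

Two bonds form on every path, and they can pair up in two ways. On the ortho paths C9-C4 and C6-O8 form, as drawn here for the endo ortho path: `F/[CH:9]=[CH:7]/[CH:2]=[CH2:6].Fc1c(F)c(F)c(C[CH:4]=[O:8])c(F)c1F>>Fc1c(F)c(F)c(C[C@@H:4]2[C@H:9](F)[CH:7]=[CH:2][CH2:6][O:8]2)c(F)c1F`. On the meta paths C6-C4 and C9-O8 form, as drawn here for the exo meta path: `F/[CH:9]=[CH:7]/[CH:2]=[CH2:6].Fc1c(F)c(F)c(C[CH:4]=[O:8])c(F)c1F>>Fc1c(F)c(F)c(C[C@@H:4]2[CH2:6][CH:2]=[CH:7][C@@H:9](F)[O:8]2)c(F)c1F`. The ortho product therefore has the fluorine-bearing carbon joined to the carbon that holds the benzyl group. In the meta product, C9 bears both the fluorine and the ring oxygen. On every path C7-C2 rises to a double bond, and C9-C7, C2-C6 and C4-O8 each drops to a single bond. Each pairing comes in an endo and an exo shape, which gives four paths with a ring of six reacting atoms at each transition state.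

What could one foresee from the structures? The forecaster reasoned that the fluorine lone pairs would feed the diene and make C6 the more nucleophilic end. It reasoned that positive charge would then sit on C9 beside the fluorine. The forecaster argued that the ortho paths would leave charge on C6 with nothing to help it. The forecaster expected that both meta paths would lie below both ortho paths. It reasoned that the pentafluorobenzyl group would keep away from the diene, and it expected that the exo shape would lie below the endo shape within each pairing.

The level is ωB97M-V/def2-TZVP//B3LYP-D3(BJ)/def2-SVP in the gas phase, the energies are given in electronic energy and a barrier is counted from the separated molecules, unless something else is named. Concerning the four barriers, the blind forecast that the barriers would rise in the order the exo meta path, the endo meta path, the exo ortho path and the endo ortho path does not hold: in rising order of the barrier in electronic energy above the separated molecules at ωB97M-V/def2-TZVP//B3LYP-D3(BJ)/def2-SVP in the gas phase: the endo meta path, 20.5 kcal/mol; the exo meta path, 22.0 kcal/mol; the endo ortho path, 24.9 kcal/mol; the exo ortho path, 27.3 kcal/mol.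

Comparing the two meta shapes, the endo meta path is favoured over the exo meta path, of the paths computed. The barrier in electronic energy above the separated molecules at ωB97M-V/def2-TZVP//B3LYP-D3(BJ)/def2-SVP in the gas phase of the exo meta path lies 1.5 kcal/mol above that of the endo meta path. Taking the endo shape across the two pairings, the barrier in electronic energy above the separated molecules at ωB97M-V/def2-TZVP//B3LYP-D3(BJ)/def2-SVP in the gas phase of the endo ortho path lies 4.4 kcal/mol above that of the endo meta path. The four paths show a range of 6.8 kcal/mol between the lowest and the highest value of the barrier in electronic energy above the separated molecules at ωB97M-V/def2-TZVP//B3LYP-D3(BJ)/def2-SVP in the gas phase in the series.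

Next come the transition states, and bond orders are Wiberg bond orders in the IAO basis, at B3LYP-D3(BJ)/def2-SVP. How far has each new bond come? In the calculation, C6-C4 stands at 48% of its change in bond order at the transition state of the endo meta path, and C9-O8 stands at 29% of its change in bond order. Setting the two bonds side by side, at the transition state of the endo meta path, C6-C4 is further along than C9-O8. The exo shape of this pairing makes the same two bonds: C6-C4 stands at 46% of its change in bond order at the transition state of the exo meta path, and C9-O8 stands at 30% of its change in bond order. Comparing that pair, C6-C4 is further along than C9-O8 at the transition state of the exo meta path.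

The ortho paths bring in the other two bonds. C9-C4 stands at 47% of its change in bond order at the transition state of the endo ortho path, and C6-O8 stands at 38% of its change in bond order. Turning to the exo shape, C9-C4 stands at 43% of its change in bond order at the transition state of the exo ortho path, and C6-O8 stands at 38% of its change in bond order.

Where does each saddle point stand on its path? The transition state of the endo meta path is early, and the transition state of the exo meta path is early. The transition state of the endo ortho path is central, and the transition state of the exo ortho path is central. How evenly do the two new bonds grow on each path? In rising order of the synchronicity at the transition state: the endo meta path, 0.75, and the exo meta path, 0.78, about the same; the endo ortho path, 0.89, and the exo ortho path, 0.94, about the same.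

Now the reaction energies. In rising order of the reaction energy in electronic energy between the separate, relaxed molecules of the two sides at ωB97M-V/def2-TZVP//B3LYP-D3(BJ)/def2-SVP in the gas phase: the exo meta path, -37.6 kcal/mol; the endo meta path, -36.5 kcal/mol; the exo ortho path, -29.0 kcal/mol; the endo ortho path, -27.9 kcal/mol. Does the reaction energy go along with the barrier here?

Among the four paths, in four of the six pairs that differ in both, the lower barrier in electronic energy above the separated molecules at ωB97M-V/def2-TZVP//B3LYP-D3(BJ)/def2-SVP in the gas phase goes with the lower reaction energy between the separate, relaxed molecules of the two sides, in the other two with the higher: the two do not go one way together.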